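The groups around the reacting atoms can be read straight off the drawing, `[H]/N=[C:4](\N)[N:9](O)[NH:6]/[CH:2]=[CH:8]\N>>[H]/N=[C:4](\N)[C@H:8](N)/[CH:2]=[NH+:6]\[N-:9]O`. C4 carries an imine nitrogen, an amino group and N9. N9 carries a hydroxyl group and is joined to N6. N6 sits on C2, C2 is double-bonded to C8, and C8 bears an amino group. C4-C8 forms, N9-C4 breaks, C2-C8 drops to a single bond and N6-C2 rises to a double bond. N6 and N9 stay joined, and the drawn product has a formal plus charge on N6 and a formal minus charge on N9.

The forecaster reasoned that the lone pair on N6 would push into C2-C8, that C8 would attack C4, and that the electrons of N9-C4 would stay on N9. It argued that separated charges would be costly in the gas phase, so the transition state should resemble the product and lie late. The forecaster thought C4 a poor electrophile and N9 a poor leaving group, and it expected both to push the barrier up. It expected C8 to close on C4 ahead of any real stretch of N9-C4, since that bond should weaken only once negative charge could gather on N9. The forecaster pictured two stages through a single transition state, with C8 approaching C4 and the nitrogen leaving behind the saddle.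

Now to the calculation. Unless something else is named, an energy here is an electronic energy at B3LYP-D3(BJ)/def2-SVP in the gas phase, and a barrier is counted from the minimum at the reactant end of the path. Also, the bond orders are of Wiberg's kind, in the IAO basis. In the calculation the bonds to watch are C4-C8 and N9-C4, and at 2% of the stretch of the path in which the bonds change the electronic energy at B3LYP-D3(BJ)/def2-SVP in the gas phase is 23.3 kcal/mol above the minimum at the reactant end of the path, with C4-C8 at 2.58 Å (bond order 0.02), N9-C4 at 1.56 Å (0.92).

Where does the transition state lie? The transition state lies at 55% of the stretch of the path in which the bonds change. The blind forecast that the transition state would be late does not hold: judged by how far the bond changes have come, the transition state is central.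

The calculation puts the step at a barrier in electronic energy above the minimum at the reactant end of the path at B3LYP-D3(BJ)/def2-SVP in the gas phase that comes to 63.2 kcal/mol. Beside it stands a barrier in electronic energy above the minimum at the reactant end of the path at ωB97M-V/def2-TZVP//B3LYP-D3(BJ)/def2-SVP in the gas phase that comes to 66.6 kcal/mol. As for the height, the blind forecast of 40.0 kcal/mol for the barrier in electronic energy above the minimum at the reactant end of the path at B3LYP-D3(BJ)/def2-SVP in the gas phase was 23.2 kcal/mol too low.

Do C4-C8 and N9-C4 change together or one after the other? C4-C8 is half changed at 56% of the stretch of the path in which the bonds change, and N9-C4 is half changed at 48% of that stretch. The blind forecast that C4-C8 would change before N9-C4 along the path has the numbers leaning against it: they put N9-C4 ahead, though not by enough on every measure for a firm call.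

Now the shape of the path. The forecast that the path would run in two stages does not hold: the path has a single stage.

For the two bonds on C4, at 55% of the stretch of the path in which the bonds change the electronic energy at B3LYP-D3(BJ)/def2-SVP in the gas phase is 63.2 kcal/mol above the minimum at the reactant end of the path, with C4-C8 at 2.03 Å (bond order 0.45), N9-C4 at 1.99 Å (0.43). The point at 55% of that stretch is not the path's end: its energy stands 45.5 kcal/mol above the minimum at the product end of the path. The step carries a reaction energy in electronic energy between the minima at the two ends of the path at B3LYP-D3(BJ)/def2-SVP in the gas phase that comes to 17.7 kcal/mol.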